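`[H]/N=[CH:4]\[CH2:5][CH2:8][N:6](C)O`

Look at the chain as drawn, from end to end. At one end sits C4, the carbon of an imine: it carries one hydrogen and a double bond to a nitrogen that has a hydrogen of its own. At the other end sits N6, a nitrogen with a methyl group and a hydroxyl group on it. Between the two ends you find a pair of methylene carbons: C5 is bonded to C4, C8 is bonded to N6, and C5 and C8 are bonded to each other. There is no ring anywhere in the drawn reactant, and no formal charge either. Here is the reaction: `[H]/N=[CH:4]\[CH2:5][CH2:8][N:6](C)O>>[CH2:5]=[CH2:8].[H]/N=[CH:4]\[N:6](C)O`.

Compare the two sides and you can name what changes. N6-C4 forms. C5-C4 breaks, and C8-N6 breaks. C8-C5 rises to a double bond. The two methylene carbons leave as ethylene, and C4 now carries N6. The reacting atoms C4, C5, C8 and N6 form a ring of four atoms at the transition state.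

What would you forecast from these structures alone? Take the reasoning of a forecaster who had the structures and no calculated number. The forecaster reasoned that the lone pair on N6 should attack C4, and that C4 should accept it as an electrophilic imine carbon. It reasoned that the hydroxyl group on N6 should make that lone pair somewhat less available, and that enough nucleophilic character should remain. The forecaster expected the closure of N6 onto C4 to be the natural opening motion. Only when that new bond was substantially made should the ring unravel, with C5-C4 and C8-N6 lengthening and the ethylene unit leaving. The forecaster concluded that N6-C4 should form ahead of the cleavage of C8-N6. The path was expected to run in two stages through a single saddle point. The help of the lone pair should keep the barrier beneath that of a bare exchange, but the four-membered ring and the two sigma bonds being undone should keep the cost up. The transition state should sit roughly midway along the path.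

Now follow the path itself. Fix the ground rules for the values you are about to read. What follows is electronic energy at B3LYP-D3(BJ)/def2-SVP in the gas phase wherever nothing else is named, with each barrier counted from the minimum at the reactant end of the path. By bond order is meant the Wiberg bond order in the IAO basis, by charge the IAO charge.

What is there to look at on the way up? Keep three bonds in view: the forming N6-C4 and the two breaking bonds, C5-C4 and C8-N6, with the energy alongside them. 24% into the stretch of the path in which the bonds change, the electronic energy at B3LYP-D3(BJ)/def2-SVP in the gas phase stands at 43.1 kcal/mol above the minimum at the reactant end of the path; N6-C4 is 1.84 Å long (bond order 0.37), C5-C4 is 1.72 Å long (0.87), C8-N6 is 1.48 Å long (0.95).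

Where does the summit lie? The transition state lies at 60% of the stretch of the path in which the bonds change. The blind forecast that the transition state would be central does not hold: judged by how far the bond changes have come, the transition state is late.

How high is that summit? The saddle point carries a barrier of 69.5 kcal/mol in electronic energy above the minimum at the reactant end of the path at B3LYP-D3(BJ)/def2-SVP in the gas phase. Beside it stands a barrier of 72.8 kcal/mol in electronic energy above the minimum at the reactant end of the path at ωB97M-V/def2-TZVP//B3LYP-D3(BJ)/def2-SVP in the gas phase. The blind forecast of 45.0 kcal/mol for the barrier in electronic energy above the minimum at the reactant end of the path at B3LYP-D3(BJ)/def2-SVP in the gas phase came out 24.5 kcal/mol too low.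

Do the bonds change together or one after the other? Compare N6-C4 with C8-N6. N6-C4 is half changed at 38% of the stretch of the path in which the bonds change, and C8-N6 is half changed at 66% of that stretch. N6-C4 is further along than C8-N6 at the transition state. On the sequence, the blind forecast that N6-C4 would change before C8-N6 along the path holds: along the path N6-C4 changes before C8-N6.

How many stages does the profile show? The forecast that the path would run in two stages does not hold: the path has a single stage.

Now go over the top to the other side of the saddle point. Look again at the same three bonds, and read the energy beside them. 74% into the stretch of the path in which the bonds change, the electronic energy at B3LYP-D3(BJ)/def2-SVP in the gas phase stands at 62.1 kcal/mol above the minimum at the reactant end of the path; N6-C4 is 1.49 Å long (bond order 0.91), C5-C4 is 2.49 Å long (0.10), C8-N6 is 1.93 Å long (0.31). The point at 74% of that stretch is not the path's end: its energy stands 47.0 kcal/mol above the minimum at the product end of the path. The calculation finds a 15.1 kcal/mol reaction energy in electronic energy between the minima at the two ends of the path at B3LYP-D3(BJ)/def2-SVP in the gas phase.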